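In `C[C:5](=[CH2:7])[CH-:9][N+:8](Cc1ccccc1)=[CH2:1]>>C[C:5]1=[CH:9][N:8](Cc2ccccc2)[CH2:1][CH2:7]1`, a benzyl group sits on N8 and a methyl group on C5, the carbon next to the methylene end C7. The step drawn here, read from left to right, is a 1,5-electrocyclisation of a C-vinyl azomethine ylide. The reactant `[CH2:7]=[C:5](C)[CH-:9][N+:8](=[CH2:1])Cc1ccccc1` has its reacting atoms in an open chain, in the order C7, C5, C9, N8, C1. C7 and C1 are both methylene ends, C7 double-bonded to C5 and C1 double-bonded to N8. Between them, C9 carries one hydrogen and the formal negative charge, and N8 carries the formal positive charge. The product `C[C:5]1=[CH:9][N:8](Cc2ccccc2)[CH2:1][CH2:7]1` has a five-membered ring of one nitrogen and four carbons, and it carries no formal charge. C1-C7 forms, joining the two methylene ends, and it is the one new bond of the step. N8-C1 drops to a single bond, C5-C7 drops to a single bond, and C9-C5 rises to a double bond. No pair of atoms bonded in the reactant comes apart. In the product, C5 bears the methyl group and the double bond to C9, and N8 has three single bonds, to C9, to C1 and to the benzyl carbon. The comparison is of electronic energies in the gas phase; by reaction energy is meant the difference between the reactant and the product, each at its lowest located minimum; both levels are run on one set of geometries, from B3LYP-D3(BJ)/def2-SVP. The reaction energy of this step is -42.2 kcal/mol at M06-2X/def2-TZVP, -45.5 kcal/mol at ωB97M-V/def2-TZVP: the reaction energy shifts by -3.3 kcal/mol. In this class, with 124 steps counted, the median shift is -3.5 kcal/mol and eight of ten fall between -4.4 kcal/mol and -2.1 kcal/mol; this step is among those counted and lies inside that span. As to a further step of the class, take 3.5 kcal/mol off its reaction energy at M06-2X/def2-TZVP to estimate the one at ωB97M-V/def2-TZVP, allowing 1.4 kcal/mol, as far as that span reaches from the median; the margin tells how well the one level can stand in for the other in this class, not how accurate either is. Applied to this step, the rule turns -42.2 kcal/mol into -45.7 kcal/mol (less 3.5 kcal/mol); the value computed at ωB97M-V/def2-TZVP is -45.5 kcal/mol; 0.2 kcal/mol apart, inside the margin.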